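`COC(=O)[N-:9][N+:2](C)=[CH2:3].c1ccc([C:8]#[CH:7])nc1>>COC(=O)[N:9]1[N:2](C)[CH2:3][CH:7]=[C:8]1c1ccccn1`

`COC(=O)[N-:9][N+:2](C)=[CH2:3].COC[C:8]#[CH:7]>>COC[C:8]1=[CH:7][CH2:3][N:2](C)[N:9]1C(=O)OC`

The pair shown is made of two reactions of a single class: each time, from left to right as drawn, a 1,3-dipolar cycloaddition of an azomethine imine to an alkyne.

Both reactions start from one and the same azomethine imine: N9 carries the negative charge and a methoxycarbonyl group, N2 carries the positive charge and a methyl group, and N2 is double-bonded to the methylene carbon C3. The partner on the left-hand side is a terminal alkyne in both cases, with a hydrogen on C7 and the varied group on C8. The right-hand side of each reaction is one neutral molecule with a five-membered ring. Reading round that ring, the atoms are N9, N2, C3, C7 and C8. Two bonds are new on the right: C3-C7 forms and N9-C8 forms. No bond breaks. C3-N2 drops to a single bond, and C7-C8, a triple bond on the left, is a double bond on the right. The formal charges on N9 and N2 are gone.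

In the 2-pyridyl member the group on C8 is a pyridine ring, joined to C8 through the ring carbon next to the ring nitrogen. In the methoxymethyl member it is a methylene carbon bearing a methoxy group. On both sides of both reactions the group sits directly on C8, an atom whose bonds change: an alkyne carbon on the left, and on the right a ring carbon bonded to N9 and double-bonded to C7.

For both members the reaction energy is taken between the separate, relaxed molecules of the two sides, right-hand side less left-hand side; the four reaction energies are electronic energies, computed for the gas phase; the same structures, those optimised at B3LYP-D3(BJ)/def2-SVP, are used at both levels; a difference of 1.0 kcal/mol or less is too close to call; above that, the lower reaction energy is the more negative or less positive one.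

At B3LYP/def2-SVP the 2-pyridyl member shows a reaction energy of -60.8 kcal/mol, the methoxymethyl member one of -63.3 kcal/mol; the methoxymethyl member's reaction energy is the lower of the two, by 2.5 kcal/mol.

The 2-pyridyl member's reaction energy at B3LYP-D3(BJ)/def2-SVP amounts to -69.1 kcal/mol, the methoxymethyl member's to -70.1 kcal/mol: too close to call, the difference being 1.0 kcal/mol.

The difference, the methoxymethyl member's reaction energy less the 2-pyridyl member's, is what a formal exchange would cost or give: the methoxymethyl member's reaction forwards together with the 2-pyridyl member's backwards.

The shifts from B3LYP/def2-SVP to B3LYP-D3(BJ)/def2-SVP are -8.3 kcal/mol (the 2-pyridyl member) and -6.8 kcal/mol (the methoxymethyl member); that takes the difference from -2.5 kcal/mol to -1.0 kcal/mol: a change of 1.5 kcal/mol.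

In this class, where 263 pairs of 257 reactions are counted, this change of level shifts a reaction energy by 7.6 kcal/mol and the difference within a pair by 0.6 kcal/mol, median sizes; in eight pairs out of ten the difference changes by at most 0.9 kcal/mol; 214 pairs can be ranked at B3LYP/def2-SVP, and at B3LYP-D3(BJ)/def2-SVP the ranking is unchanged in 193, reversed in none and lost, as too close, in 21; this pair is one of the pairs counted for the class.

Looking ahead to the next pair of this class, carry the difference at B3LYP/def2-SVP over unchanged; eight times out of ten the difference at B3LYP-D3(BJ)/def2-SVP lies within 0.9 kcal/mol of that; of the 214 ranked pairs the ranking survives in 193; for a single reaction energy the median shift is 7.6 kcal/mol: at least twice a difference's 0.6 kcal/mol; agreement between the two settings is counted; the accuracy of either level is a separate matter.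

Carried over unchanged, this pair's difference would be off by 1.5 kcal/mol, outside the 0.9 kcal/mol allowed; at B3LYP/def2-SVP the lower reaction energy belongs to the methoxymethyl member; at B3LYP-D3(BJ)/def2-SVP the call is too close.

How often such an estimate holds was counted on some computed cases of the class; for further cases it may hold less often.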